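I start with the drawing: `CC(C)C1(C(C)C)C[C:7](=[O+:9][O-:2])C1>>CC(C)C1(C(C)C)C[C:7]2(C1)[O:9][O:2]2`. C7 carries two methylene neighbours. Beyond them, one ring carbon bears two isopropyl groups. The carbon ring of the reactant has four members. O9 stands on C7 by a double bond and carries the positive formal charge. O2 stands on O9 and carries the negative one. In the reactant, O2 has no bond to C7.

The step drawn here, read from left to right, is a closure of a carbonyl oxide to a dioxirane.

Now I do the bookkeeping. C7-O2 forms. C7-O9 drops to a single bond. The bond between the two oxygens is drawn on both sides. The product holds a new three-membered ring of one carbon and two oxygens. C7 has three neighbours in the reactant and four in the product. Both formal charges are gone from the product. No atom leaves and none arrives, and the isopropyl and methylene groups stand in both structures.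

So my questions are clear. How long is the new contact at the saddle point? How far has each bond travelled there? Which way do the charges on the joining atoms go? How high is the climb, and where does the step end?

I take the geometry of the closing ring. I find C7-O2 measuring 1.98 Å at the transition state. Going on along the path, I reach C7-O2 measuring 1.38 Å at the product end of the path.

Lengths alone leave me short of a measure of bonding. I fix the terms: by bond order is meant the Wiberg bond order in the IAO basis, by charge the IAO charge, at B3LYP-D3(BJ)/def2-SVP. At the saddle point I read a bond order of 0.37 for C7-O2 at the transition state and a bond order of 1.37 for C7-O9. C7-O2 stands at 11% of its change in bond order. The transition state is early. The path runs in one stage.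

Next, the charges on the joining atoms. C7 carries 0.31 e on C7 at the reactant end of the path, then 0.43 e on C7 at the transition state. O2 carries -0.46 e on O2 at the reactant end of the path, then -0.43 e on O2 at the transition state.

Now the height. Unless something else is named, barriers are counted from the reactant at its lowest located minimum and given in enthalpy, in the gas phase, at ωB97M-V/def2-TZVP//B3LYP-D3(BJ)/def2-SVP. The calculation gives a 15.7 kcal/mol barrier at ωB97M-V/def2-TZVP//B3LYP-D3(BJ)/def2-SVP in the gas phase, in enthalpy, above the reactant at its lowest located minimum.

Does a surrounding medium move that climb? Going from the gas phase to the SMD (solvation model based on density) continuum model of acetonitrile at B3LYP-D3(BJ)/def2-SVP, in electronic energy, moves the barrier, counted from the reactant at its lowest located minimum, by 0.2 kcal/mol: the two values count as about the same.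

Where does the step end? It closes with a reaction energy of -24.8 kcal/mol at ωB97M-V/def2-TZVP//B3LYP-D3(BJ)/def2-SVP in the gas phase, in enthalpy, between the reactant and the product, each at its lowest located minimum.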